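Take the structures as drawn and ask what sits on or next to each reacting atom: `C[c:3]1[cH:5][cH:9]c(=O)o[cH:6]1.COB(OC)[C:2]#[CH:1]>>COB(OC)[C:2]1=[CH:1][C@H:6]2OC(=O)[C@@H:9]1[CH:5]=[C:3]2C`. The step drawn here, read from left to right, is a Diels-Alder reaction of a 2-pyrone with an alkyne.

What does the pyrone carry? Its six-membered ring holds one oxygen and five carbons, and a carbonyl carbon stands next to the ring oxygen. C6 bears one hydrogen and is bonded to the ring oxygen. C9 also bears one hydrogen, and it is bonded to the carbonyl carbon. Between them lie C3 and C5: C3 bears a methyl group, and C5 bears a hydrogen. How are these four carbons drawn? C3-C6 and C9-C5 are double bonds, and C5-C3 is the single bond between them.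

And the alkyne? It is terminal: C1 bears a hydrogen, while C2 bears a boron atom carrying two methoxy groups.

Which bonds change? C9-C2 forms and C6-C1 forms, giving two new carbon-carbon single bonds. C2-C1 drops from a triple to a double bond. C3-C6 drops to a single bond, C9-C5 drops to a single bond, and C5-C3 rises to a double bond. The bonds to the ring oxygen and the carbonyl group stay as drawn.

What is new in `COB(OC)[C:2]1=[CH:1][C@H:6]2OC(=O)[C@@H:9]1[CH:5]=[C:3]2C`? A six-membered carbon ring runs through C9, C2, C1, C6, C3 and C5, and the ester unit now bridges C6 and C9. Both of these carbons are now stereocentres, each bearing one hydrogen. The boron group sits on the new alkene carbon C2, and the methyl group sits on the new alkene carbon C3.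

Counted from the separated molecules: electronic energies, gas phase, geometries from B3LYP-D3(BJ)/def2-SVP throughout. From B3LYP-D3(BJ)/def2-SVP to B3LYP-D3(BJ)/def2-TZVP this step's barrier goes from 13.5 kcal/mol to 17.5 kcal/mol: by +4.0 kcal/mol. In its class, 77 steps computed alike, the same change comes to +3.7 kcal/mol in the median and to between +3.1 kcal/mol and +4.6 kcal/mol in eight of ten: this step lies inside that span. What to allow for on a next step of this class computed alike: 0.9 kcal/mol around the barrier at B3LYP-D3(BJ)/def2-SVP with the class's median added, as in eight of ten or more of these steps. For this step too the sum came within the allowance: 17.2 kcal/mol, 0.3 kcal/mol from its barrier at B3LYP-D3(BJ)/def2-TZVP; taken as it is, the barrier at B3LYP-D3(BJ)/def2-SVP misses that at B3LYP-D3(BJ)/def2-TZVP by 4.0 kcal/mol; this step is itself among the 77 steps counted.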